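Look at what hangs on the reacting carbons of `CCC[C:5](/[CH:3]=[CH:9]\[CH:6]=[CH2:7])=[C:1]=O`, drawn with its product `CCC[C:5]1=[CH:3][CH:9]=[CH:6][CH2:7][C:1]1=O`: a propyl chain sits on C5, next to the ketene carbon C1, which carries the oxygen, and the other end of the open chain is a bare methylene, C7. The step drawn here, read from left to right, is a six-electron ring closure of a dienylketene to a cyclohexa-2,4-dienone. The double bond C3-C9 is drawn cis, with C5 and C6 on the same side of it. C3, C9 and C6 each carry one hydrogen, and C7 carries two. On the product side stands a six-membered ring ketone. One new bond forms, C1-C7, and it closes the ring. No link between two atoms breaks. C1-C5 drops to a single bond, C3-C9 drops to a single bond, and C6-C7 drops to a single bond. C5-C3 rises to a double bond, and C9-C6 rises to a double bond. C1 ends up bonded to its oxygen, to C5 and to C7, with no hydrogen on it. C7 is now a ring methylene between C1 and C6. One set of geometries, optimised at B3LYP-D3(BJ)/def2-SVP, serves both levels; the energies are electronic, in the gas phase; a reaction energy is the difference between the reactant and the product, each at its lowest located minimum. At M06-2X/def2-TZVP this step's reaction energy is -28.2 kcal/mol; at ωB97M-V/def2-TZVP it is -30.3 kcal/mol: a shift of -2.1 kcal/mol. Over 127 counted steps of this class, the same change of level shifts the reaction energy by -2.3 kcal/mol in the median, by -3.1 kcal/mol to -1.8 kcal/mol in eight of ten; this step is among those counted and lies inside that span. For a further step in this class, the reaction energy at ωB97M-V/def2-TZVP is estimated as the one at M06-2X/def2-TZVP less 2.3 kcal/mol; the margin is 0.8 kcal/mol, that span's farthest reach from its median; the margin is on the shift between the two levels alone, not on how accurate either level is. Worked on this step, -28.2 kcal/mol less 2.3 kcal/mol makes -30.5 kcal/mol, against -30.3 kcal/mol at ωB97M-V/def2-TZVP; 0.2 kcal/mol apart, inside the margin.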